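Which groups sit on the reacting atoms of `CCC/[C:4](C)=[S+:8]/[O-:7].c1cc([C:3]#[CH:5])co1>>CCC[C@:4]1(C)[S:8][O:7][CH:5]=[C:3]1c1ccoc1`? C4 carries a methyl group and a propyl group, and it has no hydrogen. The propyl chain meets C4 through a methylene group. C4 is joined by a double bond to S8, and S8 holds O7. S8 bears the formal positive charge and O7 the formal negative one. In the alkyne, C3 carries a furan ring, bonded through a ring carbon that has no bond to the ring oxygen. That ring carbon has two carbon neighbours in the furan. C5 is the terminal carbon of the alkyne and carries one hydrogen.

The step drawn here, read from left to right, is a 1,3-dipolar cycloaddition of a sulfine (a thiocarbonyl oxide) to an alkyne.

Which atoms of the two molecules meet? The sulfine presents C4 at one end and O7 at the other, with S8 between them. The alkyne presents C3 and C5. In the product, C4 is bonded to C3, the carbon with the furan ring, and O7 is bonded to C5, the carbon with the hydrogen.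

Which bonds change as drawn? C4-C3 forms, and O7-C5 forms. C4-S8 drops to a single bond. C3-C5 drops to a double bond. A single line joins S8 and O7 on both sides of the arrow, and the formal charges on these two atoms are absent from the product. No bond is drawn as broken.

What does the product carry? It holds a new five-membered ring. Going round it, one meets C4, S8, O7, C5, C3, and then C4 again. C4 now bears four different neighbours: the methyl group, the propyl group, S8 and C3. It is drawn as a stereocentre with one configuration. C3 keeps the furan ring, which stands outside the new ring and is drawn unchanged. C5 keeps its hydrogen and now holds O7.

What joins the atoms on the way there? At the saddle point C4, C3, C5, O7 and S8 form a ring of five atoms.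

How far a bond has come means the share that it has made of its change in Wiberg bond order between the path's two ends; energies are electronic, at B3LYP-D3(BJ)/def2-SVP, in the gas phase, counted from the complex of the two partners. 21.7 kcal/mol is the barrier, -50.4 kcal/mol the reaction energy. At the saddle point C4-C3 measures 2.42 Å (bond order 0.26) and O7-C5 measures 1.94 Å (bond order 0.41).

There the two forming bonds have come 31% of their way on the mean; in its class, 405 steps computed alike, the median is 30% and eight of ten lie between 28% and 31%: this step lies at the upper edge of that span, within a point of its end. Of these steps the half with a reaction energy of -57.5 kcal/mol or under has its saddle points at a median of 29%, the other half at 30%: within a point of each other: in this class the two halves do not part; this step is of the less downhill half. Its class beside two others computed alike, in the order of their median reaction energies; each gives that median and the median of how far the bonds have come at the saddle points: this step's own class, 405 steps: -57.5 kcal/mol, 30%; 43 steps of the kind a retro-Diels-Alder loss of an alkene from a bicyclooctadiene to an arene: -10.3 kcal/mol, 50%; 210 steps of the kind an electrocyclic ring opening of a cyclobutene: -9.5 kcal/mol, 45%. Eight of ten or more of the steps of this step's class keep within 2 points of its median; allow for as much on a next step of the class. Oxidised sulfur needs a larger basis than def2-SVP. On the same geometries the more reliable ωB97M-V/def2-TZVP gives this step a barrier of 30.0 kcal/mol and a reaction energy of -41.4 kcal/mol. At ωB97M-V/def2-TZVP the median reaction energy for this step's class would be about -50 kcal/mol in place of -57.5 kcal/mol.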